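Question: in the step `C[N-:3][N+:8]#[C:5]c1cccc(Cl)c1.c1csc([CH:9]=[O:6])c1>>C[N:3]1[N:8]=[C:5](c2cccc(Cl)c2)[O:6][C@H:9]1c1cccs1`, which bonds are new on the product side, which are gone, and what sits at the reacting atoms?

Answer: in `C[N-:3][N+:8]#[C:5]c1cccc(Cl)c1` a methyl group sits on N3, and C5 carries a phenyl ring with a chlorine meta to the point of attachment. Between these two atoms stands N8, which bears no group of its own and is joined to N3 by a single bond and to C5 by a triple bond. This molecule is drawn with formal charges, a negative one on N3 and a positive one on N8. In `c1csc([CH:9]=[O:6])c1`, an aldehyde, C9 carries one hydrogen and a thiophene ring, attached at the ring carbon next to sulfur, and is double-bonded to O6, which bears nothing further. As drawn, from left to right, this step is a 1,3-dipolar cycloaddition of a nitrile imine to a carbonyl group.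

The product `C[N:3]1[N:8]=[C:5](c2cccc(Cl)c2)[O:6][C@H:9]1c1cccs1` is one neutral molecule, drawn without formal charges. Two bonds form, C5-O6 and N3-C9, and none breaks as drawn. O6-C9 drops to a single bond, and C5-N8, triple on the left, is drawn double on the right. The new ring has five atoms, in the order N3, N8, C5, O6, C9. N3 has three neighbours: the methyl carbon, N8 and C9. C5 also has three: N8, O6 and a carbon of the chlorophenyl ring. C9 bears four different partners, namely N3, O6, hydrogen and the thiophene ring, and is drawn as a stereocentre of one configuration.

The two levels differ in how the energy is computed, not in the structures: the geometries are those of B3LYP-D3(BJ)/def2-SVP; a reaction energy is the difference between the separate, relaxed molecules of the two sides; electronic energies in the gas phase are used throughout. From B3LYP/def2-SVP to B3LYP-D3(BJ)/def2-SVP this step's reaction energy goes from -44.0 kcal/mol to -50.8 kcal/mol: the reaction energy shifts by -6.8 kcal/mol. In this class, with 80 steps counted, shifts run from -8.6 kcal/mol to -4.4 kcal/mol in eight cases of ten, with a median of -6.5 kcal/mol; among those counted, this step lies inside that span. As to a further step of the class, the class's rule gives that step's reaction energy at B3LYP-D3(BJ)/def2-SVP as the one at B3LYP/def2-SVP less 6.5 kcal/mol, allowing 2.1 kcal/mol, as far as that span reaches from the median; such a margin covers the move from one level to the other and says nothing of the error left at the second. For this step the rule yields -44.0 kcal/mol less 6.5 kcal/mol, that is -50.5 kcal/mol; the value computed at B3LYP-D3(BJ)/def2-SVP is -50.8 kcal/mol, 0.3 kcal/mol away, inside the margin; without the median shift the two values lie 6.8 kcal/mol apart.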